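`[n:1]1([c:4](nc2[c:7]1[cH:5]ccc2)[NH2:3])-[c:6]1[c:2]([OH:10])c2ccccc2c[cH:8]1`

Have a look at this one, my friend: a naphthalene and a benzimidazole, joined by a single bond from the ring nitrogen N1 to the naphthalene carbon C6. `[n:1]1([c:4](nc2[c:7]1[cH:5]ccc2)[NH2:3])-[c:6]1[c:2]([OH:10])c2ccccc2c[cH:8]1`

Behind both geometries and energies stands a neural network potential named OrbMol v2. The drawing gives us one obvious hinge, N1-C6, with the naphthalene on one end and the benzimidazole on the other. No bond forms or breaks: this is a rotation about the bond that joins two aromatic rings, by way of the flat form. Of the four atoms beside the axis, C2 bears a hydroxy group, C8 bears a hydrogen, C4 bears an amino group and C7 belongs to a fused ring. Going through the plane brings C4 past C8 and C7 past C2. Read the labels this way: H3 sits on the amino nitrogen at C4, H8 on C8, H5 on the ring carbon bonded to C7, and H10 on O10.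

The drawing leaves several things open. How far do the ring planes come together at the top, and does the hinge bond itself change? How tight do those hydrogen pairs get as they go by? Does the hydroxy hydrogen stay near N1 along the way? What does the passage cost, and do the outset and the finish sit level? The potential mimics ωB97M-V in def2-TZVPD.

Take the shape first. The angle between the two ring planes reads 12° at the top, against about 75° at the outset and about 75° at the finish. The dihedral angle C4-N1-C6-C2 is -176° at the top. At the outset N1-C6 is 1.42 Å, at the top 1.45 Å, at the finish 1.42 Å. Now the hydrogens as they go by. Where C4 passes C8, the nearest approach is H3···H8 at 2.06 Å. Where C7 passes C2, the nearest approach is H5···H10 at 1.82 Å. The distance H10···N1 is 2.3 Å at the outset, 2.8 Å at the top and 3.7 Å at the finish. The group joined through C2-O10 turns as well.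

Then the energies. The zero is the starting form, in gas-phase electronic energy. The path crosses a saddle point 24.4 kcal/mol above the start. The path began from a single initial conformer. The second minimum sits 4.5 kcal/mol above the first. From that second form, the molecule faces a return barrier of 19.9 kcal/mol. Only this passage was computed, not the one that brings C4 past C2.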